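`C[C:3]1=[C:1](Cc2ccccc2)[C:7](=O)[C:2](=[O:9])[N:8]1C`

Bonds N8-C2 and C2-C7 have to break in the reaction `C[C:3]1=[C:1](Cc2ccccc2)[C:7](=O)[C:2](=[O:9])[N:8]1C>>C/[C:3]([C:1](Cc1ccccc1)=[C:7]=O)=[N:8]\C.[C-:2]#[O+:9]`, and no new bond is drawn. As drawn, from left to right, this step is a loss of carbon monoxide from a pyrrole-2,3-dione to an imidoylketene. The five-membered ring of the reactant runs through N8, C2, C7, C1 and C3. C2 carries O9 and departs with that oxygen as carbon monoxide. Four further bonds change as drawn: N8-C3 rises to a double bond, C7-C1 rises to a double bond, C2-O9 rises to a triple bond, and C1-C3 drops to a single bond. What remains is an open chain, with C7 still bearing its oxygen and C1 still bearing the benzyl group.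

How high is the saddle point between these two sides, what is the reaction energy, and how far do the two numbers differ from level to level? The saddle point and the minima on both sides were optimised at B3LYP-D3(BJ)/def2-SVP, and every other level here is a single point on those geometries. The level is B3LYP-D3(BJ)/def2-SVP in the gas phase and the energies are given in electronic energy, unless something else is named; a barrier is counted from the reactant at its lowest located minimum. The calculation gives a barrier in electronic energy above the reactant at its lowest located minimum at B3LYP-D3(BJ)/def2-SVP in the gas phase that comes to 50.8 kcal/mol. The step carries a reaction energy of 43.9 kcal/mol in electronic energy between the separate, relaxed molecules of the two sides at B3LYP-D3(BJ)/def2-SVP in the gas phase.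

The single points begin with a change of basis set alone, which brings a barrier in electronic energy above the reactant at its lowest located minimum at B3LYP-D3(BJ)/6-31G(d)//B3LYP-D3(BJ)/def2-SVP in the gas phase that comes to 47.9 kcal/mol. Beside it stands a reaction energy of 41.7 kcal/mol in electronic energy between the separate, relaxed molecules of the two sides at B3LYP-D3(BJ)/6-31G(d)//B3LYP-D3(BJ)/def2-SVP in the gas phase. Set against B3LYP-D3(BJ)/def2-SVP, B3LYP-D3(BJ)/6-31G(d)//B3LYP-D3(BJ)/def2-SVP lowers the barrier, counted from the reactant at its lowest located minimum, by 2.9 kcal/mol, both in electronic energy in the gas phase.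

With that basis set held, a new functional yields a barrier in electronic energy above the reactant at its lowest located minimum at M06-2X/6-31G(d)//B3LYP-D3(BJ)/def2-SVP in the gas phase that comes to 49.5 kcal/mol. The products then lie at a reaction energy of 39.0 kcal/mol in electronic energy between the separate, relaxed molecules of the two sides at M06-2X/6-31G(d)//B3LYP-D3(BJ)/def2-SVP in the gas phase. Set against B3LYP-D3(BJ)/def2-SVP, M06-2X/6-31G(d)//B3LYP-D3(BJ)/def2-SVP lowers the barrier, counted from the reactant at its lowest located minimum, by 1.3 kcal/mol, both in electronic energy in the gas phase.

Two levels now share one functional and differ in basis set. The calculation has, for the one, a barrier in electronic energy above the reactant at its lowest located minimum at ωB97X-D/6-311+G(d,p)//B3LYP-D3(BJ)/def2-SVP in the gas phase that comes to 51.3 kcal/mol, paired with a reaction energy of 38.6 kcal/mol in electronic energy between the separate, relaxed molecules of the two sides at ωB97X-D/6-311+G(d,p)//B3LYP-D3(BJ)/def2-SVP in the gas phase. Set against B3LYP-D3(BJ)/def2-SVP, ωB97X-D/6-311+G(d,p)//B3LYP-D3(BJ)/def2-SVP moves the barrier, counted from the reactant at its lowest located minimum, by 0.5 kcal/mol, which counts as about the same, both in electronic energy in the gas phase. The other level returns a barrier in electronic energy above the reactant at its lowest located minimum at ωB97X-D/def2-TZVP//B3LYP-D3(BJ)/def2-SVP in the gas phase that comes to 51.3 kcal/mol, paired with a reaction energy of 37.7 kcal/mol in electronic energy between the separate, relaxed molecules of the two sides at ωB97X-D/def2-TZVP//B3LYP-D3(BJ)/def2-SVP in the gas phase. Set against B3LYP-D3(BJ)/def2-SVP, ωB97X-D/def2-TZVP//B3LYP-D3(BJ)/def2-SVP moves the barrier, counted from the reactant at its lowest located minimum, by 0.5 kcal/mol, which counts as about the same, both in electronic energy in the gas phase.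

The remaining level closes the series with a barrier in electronic energy above the reactant at its lowest located minimum at ωB97M-V/def2-TZVP//B3LYP-D3(BJ)/def2-SVP in the gas phase that comes to 47.7 kcal/mol. Its counterpart for the two sides is a reaction energy of 34.0 kcal/mol in electronic energy between the separate, relaxed molecules of the two sides at ωB97M-V/def2-TZVP//B3LYP-D3(BJ)/def2-SVP in the gas phase. Set against B3LYP-D3(BJ)/def2-SVP, ωB97M-V/def2-TZVP//B3LYP-D3(BJ)/def2-SVP lowers the barrier, counted from the reactant at its lowest located minimum, by 3.1 kcal/mol, both in electronic energy in the gas phase.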